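`C1CC([C:9]([O:2][CH2:7][CH:8]=[CH2:4])=[CH2:6])C1`

The ring in which the bonds change holds six atoms, chair-shaped at the transition state: C9, O2, C7, C8, C4 and C6, in that order around it. The reactant, `C=CCOC(=C)C1CCC1`, labelled `C1CC([C:9]([O:2][CH2:7][CH:8]=[CH2:4])=[CH2:6])C1`, is an ether. On one side of O2 stands C9, an alkene carbon that carries no hydrogen; its double bond goes to C6, a terminal methylene, and its third substituent is a cyclobutyl group. On the other side of O2 stands C7, a methylene carbon joined to C8, which carries one hydrogen and a double bond to C4, a second terminal methylene. In the reactant the six atoms are therefore an open chain, with C6 and C4 at its two ends. The cyclobutane ring lies outside the six reacting atoms and is attached at C9; C4, C6, C7 and C8 bear hydrogens alone. The change is drawn as one step, `C1CC([C:9]([O:2][CH2:7][CH:8]=[CH2:4])=[CH2:6])C1>>C1CC([C:9](=[O:2])[CH2:6][CH2:4][CH:8]=[CH2:7])C1`. C6-C4 forms and O2-C7 breaks. C9-O2 rises to a double bond, and C7-C8 rises to a double bond. C6-C9 drops to a single bond, and C8-C4 drops to a single bond. The product, `C=CCCC(=O)C1CCC1`, labelled `C1CC([C:9](=[O:2])[CH2:6][CH2:4][CH:8]=[CH2:7])C1`, is a ketone, with O2 as a carbonyl oxygen bound to C9 alone. C9 still carries the intact cyclobutyl group, and its other carbon neighbour is C6, now a methylene inside a chain. C6 is joined to C4, also a methylene, C4 to C8, and C8 to C7, which is now the terminal methylene of an alkene. This chain of four carbons replaces the ether linkage: the three-carbon unit C7, C8, C4 has left oxygen and sits on C6, attached through its opposite end. This reaction's class has a card, which rests on 43 reactions of our own computing; each is, as drawn, a Claisen-type [3,3]-sigmatropic rearrangement of an allyl vinyl or allyl aryl ether, sulfide or amine, and has a path that joins its two ends; all of them are computed here along the path that passes through a chair-shaped saddle point, and start from an allyl vinyl ether with at most one group, at position 2. A barrier counts from the minimum at the reactant end of the path; all energies are electronic, at ωB97M-V/def2-TZVP//B3LYP-D3(BJ)/def2-SVP in the gas phase. Eight of ten barriers of the card lie between 22.2 kcal/mol and 31.2 kcal/mol; the median is 26.8 kcal/mol. With each member left out in turn, the median of the others misses its barrier by 2.3 kcal/mol on the mean and comes within two kcal/mol for 60% of them. This reaction's own estimate, made without it, is 26.8 kcal/mol. Its calculated barrier is 31.7 kcal/mol. Against the card's middle eight tenths this barrier lies over the span's upper end. The estimate is 4.9 kcal/mol too low; this miss is larger than the card's mean error, 2.3 kcal/mol. At the saddle point, for C6-C4 eight of ten of the card's reactions have 2.31 Å to 2.45 Å, the card estimates 2.34 Å, and the calculation gives 2.35 Å; for O2-C7 eight of ten of the card's reactions have 1.86 Å to 1.91 Å, the card estimates 1.88 Å, and the calculation gives 1.89 Å. Judged by how far the bond changes have come, the transition state is central.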